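Drawn as `C=C/[C:3](C)=[N:4]\[CH:6](N)[OH:8]>>C=C[C:3](C)(/[N:4]=[CH:6]/N)[OH:8]`, the step starts from an open-chain molecule whose C3 bears a vinyl group and a methyl group, and whose C6 bears an amino group, a hydroxyl group and one hydrogen. A class means here the same pattern of bonds that form, break or change their order, between the same elements; its members are steps of two public data sets, computed anew.

In the reactant C3 is doubly bonded to N4, and N4 is singly bonded to C6, with no hydrogen of its own. C6 is a saturated carbon: its four single bonds run to N4, to the amino nitrogen, to O8 and to hydrogen. O8 is the oxygen of the hydroxyl group and stands three bonds from C3, by way of C6 and N4. The vinyl group places a carbon-carbon double bond directly beside C3, and the methyl group is the remaining substituent there. The reacting atoms are C3, N4, C6 and O8, and at the saddle point these form a ring of four atoms. The hydroxyl group changes its carbon in this step: the C6-O8 bond breaks, the C3-O8 bond forms, and O8 keeps its hydrogen. The two bonds to N4 change as well: C3-N4 drops to a single bond, and C6-N4 rises to a double bond. No bond of the vinyl, methyl or amino groups is among those that change. Reactant and product are isomers, and neither contains a ring as drawn. What is new in the product is a carbon at C3 with four single bonds, to the vinyl group, the methyl group, N4 and O8, and a double bond from N4 to C6, which now holds the amino group and one hydrogen.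

Counted from the minimum at the reactant end of the path: electronic energies, gas phase, geometries from B3LYP-D3(BJ)/def2-SVP throughout. -4.3 kcal/mol: by so much this step's barrier moves from M06-2X/def2-TZVP, 52.3 kcal/mol, to ωB97M-V/def2-TZVP, 48.0 kcal/mol. Its class, 72 steps computed alike, has a median of -3.7 kcal/mol for that change, with eight of ten from -4.5 kcal/mol to -2.5 kcal/mol: this step lies inside that span. A next step of this class computed alike: its barrier at M06-2X/def2-TZVP plus the class's median, give or take 1.2 kcal/mol, is what to expect at ωB97M-V/def2-TZVP: it held in eight of ten or more of these steps. This step's own sum, 48.6 kcal/mol, misses its barrier at ωB97M-V/def2-TZVP by 0.6 kcal/mol: within the allowance; taken as it is, the barrier at M06-2X/def2-TZVP misses that at ωB97M-V/def2-TZVP by 4.3 kcal/mol; this step is itself among the 72 steps counted.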